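Bonds to make and break in `Br/[CH:2]=[CH:8]/[CH:6]=[CH2:4].CCC(=O)/[CH:5]=[CH:1]\C>>CCC(=O)[C@@H:5]1[C@H:2](Br)[CH:8]=[CH:6][CH2:4][C@@H:1]1C`: C4-C1 forms, C2-C5 forms, and nothing breaks outright. C1-C5 drops to a single bond, C8-C2 drops to a single bond, C4-C6 drops to a single bond, and C6-C8 rises to a double bond. Reading the labels: bromine is on C2, C4 is the methylene end of the four-carbon chain, C5 carries the propanoyl group and C1 the methyl group. The new ring in the drawn product has six members: C1, C5, C2, C8, C6 and C4.

The step drawn here, read from left to right, is a Diels-Alder reaction.

The calculation locates the saddle point and the minima on both sides at B3LYP-D3(BJ)/def2-SVP, in gas phase; every other level here is a single point on those structures. At that saddle point the reacting atoms form a ring of six atoms, and the shape is endo, with the carbonyl group on C5 s-cis.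

Open points for these notes: how high is the barrier at the geometry's own level? What does each other level do to that number? And what does the reaction energy come to at each level?

For the energies, what follows is electronic energy at B3LYP-D3(BJ)/def2-SVP in the gas phase, with each barrier counted from the separated molecules, wherever nothing else is named.

Begin by keeping the functional and swapping the basis set: with B3LYP-D3(BJ)/def2-SVP as the reference, B3LYP-D3(BJ)/def2-TZVP//B3LYP-D3(BJ)/def2-SVP gives a barrier, counted from the separated molecules, that is 3.9 kcal/mol higher, in electronic energy in the gas phase. Then keep that basis set and swap the functional: with B3LYP-D3(BJ)/def2-SVP as the reference, PBE0-D3(BJ)/def2-TZVP//B3LYP-D3(BJ)/def2-SVP gives a barrier, counted from the separated molecules, that is 1.4 kcal/mol higher, in electronic energy in the gas phase. On the basis set of the geometry's own level, with a third functional, with B3LYP-D3(BJ)/def2-SVP as the reference, ωB97X-D/def2-SVP//B3LYP-D3(BJ)/def2-SVP gives a barrier, counted from the separated molecules, that is 4.4 kcal/mol higher, in electronic energy in the gas phase. The remaining level has its own functional and its own basis set, and there with B3LYP-D3(BJ)/def2-SVP as the reference, M06-2X/6-31G(d)//B3LYP-D3(BJ)/def2-SVP gives a barrier, counted from the separated molecules, that is 3.0 kcal/mol higher, in electronic energy in the gas phase.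

Now the barriers themselves, level by level in that order, reference included. The reference number for this saddle point is a barrier of 12.5 kcal/mol in electronic energy above the separated molecules at B3LYP-D3(BJ)/def2-SVP in the gas phase. The calculation then gives a barrier of 16.4 kcal/mol in electronic energy above the separated molecules at B3LYP-D3(BJ)/def2-TZVP//B3LYP-D3(BJ)/def2-SVP in the gas phase. Next comes a barrier of 13.9 kcal/mol in electronic energy above the separated molecules at PBE0-D3(BJ)/def2-TZVP//B3LYP-D3(BJ)/def2-SVP in the gas phase. Beside it stands a barrier of 16.9 kcal/mol in electronic energy above the separated molecules at ωB97X-D/def2-SVP//B3LYP-D3(BJ)/def2-SVP in the gas phase. The remaining level has a barrier of 15.5 kcal/mol in electronic energy above the separated molecules at M06-2X/6-31G(d)//B3LYP-D3(BJ)/def2-SVP in the gas phase.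

Now the reaction energies, in the order of levels already used. The step as drawn comes out with a reaction energy of -44.0 kcal/mol in electronic energy between the separate, relaxed molecules of the two sides at B3LYP-D3(BJ)/def2-SVP in the gas phase. Then comes a reaction energy of -36.8 kcal/mol in electronic energy between the separate, relaxed molecules of the two sides at B3LYP-D3(BJ)/def2-TZVP//B3LYP-D3(BJ)/def2-SVP in the gas phase. Next stands a reaction energy of -47.1 kcal/mol in electronic energy between the separate, relaxed molecules of the two sides at PBE0-D3(BJ)/def2-TZVP//B3LYP-D3(BJ)/def2-SVP in the gas phase. Beside that I note a reaction energy of -50.6 kcal/mol in electronic energy between the separate, relaxed molecules of the two sides at ωB97X-D/def2-SVP//B3LYP-D3(BJ)/def2-SVP in the gas phase. The row ends with a reaction energy of -50.0 kcal/mol in electronic energy between the separate, relaxed molecules of the two sides at M06-2X/6-31G(d)//B3LYP-D3(BJ)/def2-SVP in the gas phase.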